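`C=C[C:5]#[N+:4][O-:7].CC(C)(C)[C:2]#[CH:6]>>C=C[c:5]1[n:4][o:7][c:2](C(C)(C)C)[cH:6]1`

`[CH:5]#[N+:4][O-:7].CC(C)(C)[C:2]#[CH:6]>>CC(C)(C)[c:2]1[o:7][n:4][cH:5][cH:6]1`

Each of the two reactions drawn here, read from left to right, is a 1,3-dipolar cycloaddition of a nitrile oxide to an alkyne.

The alkyne is the same molecule in both reactions: a carbon-carbon triple bond, C6-C2, with a tert-butyl group on C2 and a hydrogen on the terminal carbon C6. The reacting part of the nitrile oxide is also the same in both: a chain of C5, N4 and O7, with C5 triply bonded to N4, a formal positive charge on N4 and a formal negative charge on O7. In each reaction two new bonds form, C5-C6 and O7-C2, and no pair of joined atoms comes apart. The five atoms C5, N4, O7, C2 and C6 thereby close into a ring.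

The one group that is changed sits on C5, an atom of the new bond C5-C6. In the vinyl member, C5 carries a vinyl group, a two-carbon unit whose own double bond is drawn unchanged on both sides. In the hydrogen member, C5 carries a hydrogen atom. Each product is an isoxazole with the tert-butyl group on C2 and a hydrogen on C6: the vinyl member's has the vinyl group on C5, and the hydrogen member's has a hydrogen there.

One set of geometries, from B3LYP-D3(BJ)/def2-SVP, serves both levels; gaps of 1.0 kcal/mol or less are left uncalled; the two barriers have the same kind of zero: the separated molecules; the kind of energy and the medium stay the same throughout: electronic energy, in the gas phase.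

At B3LYP/def2-SVP one finds a barrier of 15.1 kcal/mol for the vinyl member and of 14.9 kcal/mol for the hydrogen member; with 0.2 kcal/mol between the two, the barriers are too close to call.

The vinyl member comes to a barrier of 9.0 kcal/mol at B3LYP-D3(BJ)/def2-SVP, the hydrogen member to one of 10.1 kcal/mol; the gap is 1.1 kcal/mol, and the lower barrier is the vinyl member's.

The change from B3LYP/def2-SVP to B3LYP-D3(BJ)/def2-SVP moves the vinyl member's barrier by -6.1 kcal/mol and the hydrogen member's by -4.8 kcal/mol; the gap between the two, counted as the hydrogen member's barrier less the vinyl member's, changes from -0.2 kcal/mol to +1.1 kcal/mol, by 1.3 kcal/mol.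

With 182 pairs of 139 reactions of this class counted, a gap moves by 0.5 kcal/mol in the median where a barrier moves by 6.2 kcal/mol (sizes alone), and by 1.0 kcal/mol or less in eight pairs of ten; the order that is called at B3LYP/def2-SVP, in 102 pairs, stands at B3LYP-D3(BJ)/def2-SVP in 87, is turned round in none and is too close to call in 15; this pair is one of those counted.

Should a further pair of this class come up, what the gap is at B3LYP/def2-SVP serves as the estimate at B3LYP-D3(BJ)/def2-SVP, and eight of ten stay within 1.0 kcal/mol of that; against a gap's 0.5 kcal/mol, a barrier's own median move is 6.2 kcal/mol: twice as much or more; these numbers leave aside how near either level comes to the truth.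

Worked on this pair: a move of 1.3 kcal/mol, beyond the allowance of 1.0 kcal/mol; the order of the two is too close to call at B3LYP/def2-SVP and called at B3LYP-D3(BJ)/def2-SVP, with the vinyl member the lower.

How often such an estimate holds was counted on some computed cases of the class; for further cases it may hold less often.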